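Start with the groups on the reacting atoms, which you can read straight off the drawing: `COC(=O)[N-:3][N+:5](C)=[CH2:7].CC(=O)[C:9](C)=[CH2:1]>>COC(=O)[N:3]1[N:5](C)[CH2:7][CH2:1][C@:9]1(C)C(C)=O`. The step drawn here, read from left to right, is a 1,3-dipolar cycloaddition of an azomethine imine to an alkene. Take the azomethine imine. Its chain of three reacting atoms runs N3, N5, C7. N3 carries the negative formal charge and a methoxycarbonyl group, N5 carries the positive formal charge and a methyl group, and C7 is a methylene end, double-bonded to N5. And the alkene? C1 is a methylene end, double-bonded to C9, and C9 carries a methyl group and an acetyl group. Which atoms meet? C7 bonds to C1, and N3 bonds to C9, and these two new bonds, C7-C1 and N3-C9, are what the product side adds. What is lost? C7-N5 drops to a single bond, C1-C9 drops to a single bond, and both formal charges are gone. What do you have on the product side? One neutral molecule, a five-membered ring of N3, N5, C7, C1 and C9. C9 is drawn there as a stereocentre with a defined configuration. The geometries come from B3LYP-D3(BJ)/def2-SVP and stay the same at both levels; the comparison is of electronic energies in the gas phase; reaction energies are differences between the separate, relaxed molecules of the two sides. From B3LYP-D3(BJ)/def2-SVP to B3LYP-D3(BJ)/def2-TZVP this step's reaction energy goes from -49.3 kcal/mol to -39.6 kcal/mol; that is a shift of +9.7 kcal/mol. Within the class, over 238 counted steps, the median shift is +8.8 kcal/mol, with eight of ten between +8.0 kcal/mol and +10.1 kcal/mol; this step, one of those counted, lies inside that span. As to a further step of the class, add 8.8 kcal/mol to the value at B3LYP-D3(BJ)/def2-SVP, and the result estimates that step's reaction energy at B3LYP-D3(BJ)/def2-TZVP; 1.3 kcal/mol is the margin, as far as that span reaches from the median; what the margin covers is the shift's spread among the counted steps, not the error of either level. On this step: -49.3 kcal/mol plus 8.8 kcal/mol gives -40.5 kcal/mol; the value computed at B3LYP-D3(BJ)/def2-TZVP is -39.6 kcal/mol; the two values lie 0.9 kcal/mol apart, inside the margin. On the same geometries the more reliable ωB97M-V/def2-TZVP gives this step a reaction energy of -51.6 kcal/mol.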